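In `C[N+:6](=[CH2:2])[N-:3]C(=O)C(F)(F)F.C/[CH:9]=[CH:8]\CC#N>>C[N:6]1[CH2:2][C@H:8](CC#N)[C@H:9](C)[N:3]1C(=O)C(F)(F)F`, the trifluoroacetyl group stands on N3, N6 bears a methyl group, and C2 is a methylene end. On the other partner C9 bears a methyl group and C8 a cyanomethyl group, which puts one carbon between C8 and the cyano group. As drawn, from left to right, this step is a 1,3-dipolar cycloaddition of an azomethine imine to an alkene. C2-C8 and N3-C9 form, while C2-N6 and C8-C9 each drop to a single bond. The product `C[C@H]1[C@@H](CC#N)CN(C)N1C(=O)C(F)(F)F` holds a five-membered ring.

The forecaster reasoned that the trifluoroacetyl group should pull electron density out of the dipole and leave N3 a weaker nucleophilic end. The forecaster judged that this should raise the barrier relative to an unsubstituted dipole. It expected no strong frontier-orbital match with this alkene. The forecaster expected the exchange of a carbon-carbon pi bond and the formal carbon-nitrogen double bond for two new sigma bonds to be downhill. It expected the lost delocalization through the trifluoroacetyl group to trim that gain.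

How high is the saddle point? Here the level is ωB97M-V/def2-TZVP//B3LYP-D3(BJ)/def2-SVP in the gas phase, energies are told in electronic energy and a barrier is measured from the separated molecules, save where something else is named. The transition state computed for this step is the endo one; the exo one lies lower in energy. The calculation gives a barrier of 13.0 kcal/mol in electronic energy above the separated molecules at ωB97M-V/def2-TZVP//B3LYP-D3(BJ)/def2-SVP in the gas phase. The blind forecast of 23.0 kcal/mol for the barrier in electronic energy above the separated molecules at ωB97M-V/def2-TZVP//B3LYP-D3(BJ)/def2-SVP in the gas phase came out 10.0 kcal/mol too high.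

That figure is the bare electronic one, and each further kind of energy is a separate quotation of the same saddle point. Zero-point energy comes in with a barrier of 14.5 kcal/mol in electronic energy with zero-point energy above the separated molecules at ωB97M-V/def2-TZVP//B3LYP-D3(BJ)/def2-SVP in the gas phase. Passing to enthalpy, the saddle point stands at a barrier of 13.9 kcal/mol in enthalpy above the separated molecules at ωB97M-V/def2-TZVP//B3LYP-D3(BJ)/def2-SVP in the gas phase. The harmonic free energy brings a barrier of 29.3 kcal/mol in free energy (harmonic, 1 atm) above the separated molecules at ωB97M-V/def2-TZVP//B3LYP-D3(BJ)/def2-SVP in the gas phase. The treatment of the low modes then gives a barrier of 29.3 kcal/mol in free energy (low modes after Grimme, 1 atm) above the separated molecules at ωB97M-V/def2-TZVP//B3LYP-D3(BJ)/def2-SVP in the gas phase. The standard state of a dissolved species is unit molar concentration, the reference to which its free energy is referred. On that footing the harmonic treatment has a barrier of 27.4 kcal/mol in free energy (harmonic, 1 M) above the separated molecules at ωB97M-V/def2-TZVP//B3LYP-D3(BJ)/def2-SVP in the gas phase. The low-mode treatment has a barrier of 27.4 kcal/mol in free energy (low modes after Grimme, 1 M) above the separated molecules at ωB97M-V/def2-TZVP//B3LYP-D3(BJ)/def2-SVP in the gas phase.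

The starting point of the count can change as well. The two partners can first form a complex, and that minimum is a zero of its own. From it the saddle point stands at a barrier of 19.0 kcal/mol in electronic energy above the complex of the two partners at ωB97M-V/def2-TZVP//B3LYP-D3(BJ)/def2-SVP in the gas phase. The same zero, taken in free energy, carries a barrier of 22.1 kcal/mol in free energy (low modes after Grimme, 1 atm) above the complex of the two partners at ωB97M-V/def2-TZVP//B3LYP-D3(BJ)/def2-SVP in the gas phase.

What remains is where the step leads. The two sides differ by a -45.7 kcal/mol reaction energy in electronic energy between the separate, relaxed molecules of the two sides at ωB97M-V/def2-TZVP//B3LYP-D3(BJ)/def2-SVP in the gas phase. The blind forecast of -33.0 kcal/mol for the reaction energy in electronic energy between the separate, relaxed molecules of the two sides at ωB97M-V/def2-TZVP//B3LYP-D3(BJ)/def2-SVP in the gas phase came out 12.7 kcal/mol too high. The path itself has a -37.6 kcal/mol reaction energy in electronic energy between the minima at the two ends of the path at ωB97M-V/def2-TZVP//B3LYP-D3(BJ)/def2-SVP in the gas phase. The geometry level has a -34.4 kcal/mol reaction energy in electronic energy between the minima at the two ends of the path at B3LYP-D3(BJ)/def2-SVP in the gas phase.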